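The forecaster could see the structures and which bonds change, but no energy, length or charge. What exactly was on view? The reaction as drawn is `[H]/[N:9]=[CH:7]/OC.C[CH2:6][CH:4](C)[NH2:2]>>[H]/[N:2]=[CH:4]/C.CO[CH:7]([NH2:9])[CH2:6]C`. Partner A is `C[CH2:6][CH:4](C)[NH2:2]`, which bears N2, C4, H2 and C6, and partner B is `[H]/[N:9]=[CH:7]/OC`, which bears C7 and N9. In partner A, N2 carries H2 and sits on C4, and C4 carries C6, the methylene carbon of the ethyl group. In partner B, C7 is doubly bonded to N9 and carries the methoxy group. Two bonds form, C6-C7 and H2-N9, and two break, C4-C6 and N2-H2. C4-N2 rises to a double bond, and C7-N9 drops to a single bond. The reacting atoms form a ring of six atoms at the transition state.

The forecaster pictured a single cyclic shift with a carbon as the heavy migrating group. It reasoned that a saturated carbon in transit between two partners would pass through a pentacoordinate-like arrangement with poor overlap at both ends. It judged that such a carbon shift would cost far more than a hydrogen shift. The forecaster argued that C4-C6 was an ordinary single bond with little to weaken it. The forecaster thought that the methoxy group would make C7 less electrophilic and would give the attack of C6 no help. The hydrogen shift from N2 to N9 should be comparatively easy and should run somewhat ahead of the carbon shift. The forecaster reasoned that like bonds would be exchanged for like bonds and that the transition state should therefore lie roughly midway. It expected C6-C7 to be still long at that point and the nitrogen-hydrogen bond to be further on. The forecaster concluded that the transition state would be central, and it inferred a figure for the barrier and a distance each for C6-C7 and H2-N9.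

Now the calculation. Is there an intermediate to reckon with? The path runs in one stage. How high, then, is the climb? Barriers are counted from the complex of the two partners; unless something else is named they are given in electronic energy, in the gas phase, at B3LYP-D3(BJ)/def2-SVP. Where does the cost sit? The electronic distortion energy of partner B at B3LYP-D3(BJ)/def2-SVP in the gas phase, 14.2 kcal/mol, is smaller than that of partner A, 106.7 kcal/mol. Against that stands an electronic interaction energy of -45.1 kcal/mol between the two distorted partners at the transition state at B3LYP-D3(BJ)/def2-SVP in the gas phase. A first value for the climb is a barrier in electronic energy above the complex of the two partners at M06-2X/def2-TZVP//B3LYP-D3(BJ)/def2-SVP in the gas phase that comes to 85.0 kcal/mol. A second is a barrier in electronic energy above the complex of the two partners at ωB97M-V/def2-TZVP//B3LYP-D3(BJ)/def2-SVP in the gas phase that comes to 87.5 kcal/mol. Third comes a barrier in electronic energy above the complex of the two partners at B3LYP-D3(BJ)/def2-SVP in the gas phase that comes to 77.8 kcal/mol. The blind forecast of 58.0 kcal/mol for the barrier in electronic energy above the complex of the two partners at B3LYP-D3(BJ)/def2-SVP in the gas phase lies 19.8 kcal/mol under the calculated value.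

What has to be known next is the geometry, beginning with the new carbon-carbon bond. The calculation places C6-C7 at 1.53 Å at the product end of the path and C6-C7 at 2.51 Å at the transition state. The forecast of 2.15 Å for C6-C7 is 0.36 Å shorter than the calculated value. What of the new bond to hydrogen? The optimised structures have H2-N9 at 1.03 Å at the product end of the path and H2-N9 at 1.20 Å at the transition state. The forecast of 1.35 Å for H2-N9 is 0.15 Å longer than the calculated value. And the bonds that break? The path has C4-C6 at 1.55 Å at the reactant end of the path and C4-C6 at 2.41 Å at the transition state. For the other one it has N2-H2 at 1.03 Å at the reactant end of the path and N2-H2 at 1.37 Å at the transition state.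

Which atoms carry the motion across the saddle point? The computed mode is a single imaginary frequency of 1122i cm-1. N2-H2 makes up 55% of the stretching of the four forming and breaking bonds in the imaginary mode, and H2-N9 makes up 42% of the stretching of the four forming and breaking bonds in the imaginary mode.

How far has each bond come? Charges are IAO charges and bond orders are Wiberg bond orders in the IAO basis. C6-C7 has covered 31% of the way to its product bond order at the transition state, and H2-N9 has covered 59% of the way to its product bond order. C4-C6 has covered 68% of the way to its product bond order, and N2-H2 has covered 61% of the way to its product bond order. The four forming and breaking bonds have made 55% of their change in bond order on average. The blind forecast that the transition state would be central holds: the transition state is central.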